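`C[C:7]1=[C:9](c2cccc([N+](=O)[O-])c2)[CH2:6][C:3](=O)[O:1][CH2:8]1`

I start with what stands around the atoms that react. C3 is a carbonyl carbon, and it carries O1 and C6. O1 is bonded to C8, a methylene. C6 is a methylene too, and it is bonded to C9. C9 bears a phenyl ring with a nitro group in the meta position. C7 bears a methyl group and is bonded to C8. C7 and C9 share the double bond of the ring. The ring of the reactant has six atoms.

Now I write the step as drawn: `C[C:7]1=[C:9](c2cccc([N+](=O)[O-])c2)[CH2:6][C:3](=O)[O:1][CH2:8]1>>C[C:7]([C:9](c1cccc([N+](=O)[O-])c1)=[CH2:6])=[CH2:8].O=[C:3]=[O:1]`.

The step drawn here, read from left to right, is a retro-hetero-Diels-Alder loss of carbon dioxide from a 3,6-dihydro-2-pyranone to a diene.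

I read the two sides against each other and list the changes. C6-C3 breaks. C8-O1 breaks. C6-C9 rises to a double bond. C7-C8 rises to a double bond. O1-C3 rises to a double bond. C9-C7 drops to a single bond. C3 and O1 leave as carbon dioxide, and the remaining atoms stay behind as the diene.

That is the drawing. What remains open is a set of numbers. How high does the saddle point stand above the reactant? How far does that number move at other levels on the same geometries? How far does it move in a continuum solvent? And where does the step end, measured from where it began?

Before any energy, I fix the terms: the level is ωB97M-V/def2-TZVP//B3LYP-D3(BJ)/def2-SVP in the gas phase and the energies are given in electronic energy, unless something else is named; a barrier is counted from the reactant at its lowest located minimum. The step has a barrier in electronic energy above the reactant at its lowest located minimum at ωB97M-V/def2-TZVP//B3LYP-D3(BJ)/def2-SVP in the gas phase that comes to 44.5 kcal/mol.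

Now I keep the geometries and change the level. On the geometries optimised at B3LYP-D3(BJ)/def2-SVP, the saddle point's and those of the minima on both sides, the barrier in electronic energy above the reactant at its lowest located minimum in the gas phase comes to 38.6 kcal/mol at B3LYP-D3(BJ)/def2-SVP, 45.2 kcal/mol at M06-2X/6-311+G(d,p), 47.7 kcal/mol at M06-2X/6-31G(d), 41.8 kcal/mol at PBE0-D3(BJ)/def2-TZVP and 44.5 kcal/mol at ωB97M-V/def2-TZVP.

I take the shifts against the geometry's own level one at a time. I begin here: going from B3LYP-D3(BJ)/def2-SVP to PBE0-D3(BJ)/def2-TZVP//B3LYP-D3(BJ)/def2-SVP, in electronic energy in the gas phase, raises the barrier, counted from the reactant at its lowest located minimum, by 3.2 kcal/mol. For the next comparison, going from B3LYP-D3(BJ)/def2-SVP to M06-2X/6-311+G(d,p)//B3LYP-D3(BJ)/def2-SVP, in electronic energy in the gas phase, raises the barrier, counted from the reactant at its lowest located minimum, by 6.6 kcal/mol. And the third: going from B3LYP-D3(BJ)/def2-SVP to M06-2X/6-31G(d)//B3LYP-D3(BJ)/def2-SVP, in electronic energy in the gas phase, raises the barrier, counted from the reactant at its lowest located minimum, by 9.1 kcal/mol.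

I turn to the medium. There are two solvents and two continuum models for each, and I write them down in pairs. For the first solvent, going from the gas phase to a conductor-like polarizable continuum model of acetonitrile at B3LYP-D3(BJ)/def2-SVP, in electronic energy, lowers the barrier, counted from the reactant at its lowest located minimum, by 1.5 kcal/mol. With its second model, going from the gas phase to the SMD (solvation model based on density) continuum model of acetonitrile at B3LYP-D3(BJ)/def2-SVP, in electronic energy, moves the barrier, counted from the reactant at its lowest located minimum, by 0.5 kcal/mol, which counts as about the same. For the other solvent, going from the gas phase to a conductor-like polarizable continuum model of toluene at B3LYP-D3(BJ)/def2-SVP, in electronic energy, moves the barrier, counted from the reactant at its lowest located minimum, by 0.8 kcal/mol, which counts as about the same. With its second model, going from the gas phase to the SMD (solvation model based on density) continuum model of toluene at B3LYP-D3(BJ)/def2-SVP, in electronic energy, moves the barrier, counted from the reactant at its lowest located minimum, by 0.2 kcal/mol, which counts as about the same.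

One question is left: where does the step lead?

I note a reaction energy in electronic energy between the minima at the two ends of the path at B3LYP-D3(BJ)/def2-SVP in the gas phase that comes to -0.5 kcal/mol.

I close on a reaction energy in electronic energy between the minima at the two ends of the path at ωB97M-V/def2-TZVP//B3LYP-D3(BJ)/def2-SVP in the gas phase that comes to 0.0 kcal/mol.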